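The bonds to be made and broken stand in the drawing `Fc1ccc(C[C:8]#[CH:3])cc1.C[B:5](C)[Cl:7]>>C[B:5](C)/[C:8](Cc1ccc(F)cc1)=[CH:3]\[Cl:7]`: C8-B5 forms, C3-Cl7 forms, and B5-Cl7 breaks. C8 and C3 share a triple bond on the left and a double bond on the right. The boron keeps its two methyl groups, and the fluorinated benzyl group stays on C8. As drawn, from left to right, this step is a haloboration of an alkyne, boron and the halogen adding to one side over four centres.

Two questions stand open. How high is the saddle point that links these two sides? And how many different numbers can that one saddle point carry as its barrier?

Start with one convention. Unless something else is named, barriers are counted from the separated molecules and given in electronic energy, in the gas phase, at ωB97M-V/def2-TZVP//B3LYP-D3(BJ)/def2-SVP. On that footing the calculation arrives at a barrier of 19.2 kcal/mol above the separated molecules, in electronic energy at ωB97M-V/def2-TZVP//B3LYP-D3(BJ)/def2-SVP in the gas phase.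

What happens once the vibrations of the molecules enter at their lowest level? The same saddle point then has a barrier of 20.3 kcal/mol above the separated molecules, in electronic energy with zero-point energy at ωB97M-V/def2-TZVP//B3LYP-D3(BJ)/def2-SVP in the gas phase.

And what does the next kind of energy give? The step shows a barrier of 19.7 kcal/mol above the separated molecules, in enthalpy at ωB97M-V/def2-TZVP//B3LYP-D3(BJ)/def2-SVP in the gas phase.

Where does the saddle point stand in free energy? Its computed value is a barrier of 32.8 kcal/mol above the separated molecules, in free energy (harmonic, 1 atm) at ωB97M-V/def2-TZVP//B3LYP-D3(BJ)/def2-SVP in the gas phase. A second treatment of the low modes yields a barrier of 33.7 kcal/mol above the separated molecules, in free energy (low modes after Grimme, 1 atm) at ωB97M-V/def2-TZVP//B3LYP-D3(BJ)/def2-SVP in the gas phase.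

What does the choice of standard state do? A standard state names the reference concentration of each dissolved species, the amount per litre to which its free energy is referred. With that reference the harmonic treatment comes to a barrier of 30.9 kcal/mol above the separated molecules, in free energy (harmonic, 1 M) at ωB97M-V/def2-TZVP//B3LYP-D3(BJ)/def2-SVP in the gas phase. The treatment after Grimme comes to a barrier of 31.9 kcal/mol above the separated molecules, in free energy (low modes after Grimme, 1 M) at ωB97M-V/def2-TZVP//B3LYP-D3(BJ)/def2-SVP in the gas phase.

What happens when the geometries stay and only the level changes? One set of structures, the saddle point and the minima on both sides as optimised at B3LYP-D3(BJ)/def2-SVP, gives a barrier in electronic energy above the separated molecules in the gas phase of 16.3 kcal/mol at B3LYP-D3(BJ)/def2-SVP, 21.6 kcal/mol at M06-2X/def2-TZVP, 18.0 kcal/mol at ωB97X-D/def2-SVP and 19.2 kcal/mol at ωB97M-V/def2-TZVP. Taking the differences one at a time, with B3LYP-D3(BJ)/def2-SVP as the reference, M06-2X/def2-TZVP//B3LYP-D3(BJ)/def2-SVP gives a barrier, counted from the separated molecules, that is 5.3 kcal/mol higher, in electronic energy in the gas phase. Likewise, with B3LYP-D3(BJ)/def2-SVP as the reference, ωB97X-D/def2-SVP//B3LYP-D3(BJ)/def2-SVP gives a barrier, counted from the separated molecules, that is 1.7 kcal/mol higher, in electronic energy in the gas phase.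

Does a surrounding continuum move the barrier? For acetonitrile, the barrier, counted from the separated molecules, moves by 0.8 kcal/mol on the way from the gas phase into a conductor-like polarizable continuum model of acetonitrile, at B3LYP-D3(BJ)/def2-SVP, in electronic energy: the two values count as about the same, and the barrier, counted from the separated molecules, moves by 0.7 kcal/mol on the way from the gas phase into the SMD (solvation model based on density) continuum model of acetonitrile, at B3LYP-D3(BJ)/def2-SVP, in electronic energy: the two values count as about the same. Toluene comes next: the barrier, counted from the separated molecules, moves by 0.4 kcal/mol on the way from the gas phase into a conductor-like polarizable continuum model of toluene, at B3LYP-D3(BJ)/def2-SVP, in electronic energy: the two values count as about the same, and the barrier, counted from the separated molecules, moves by 0.1 kcal/mol on the way from the gas phase into the SMD (solvation model based on density) continuum model of toluene, at B3LYP-D3(BJ)/def2-SVP, in electronic energy: the two values count as about the same.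

Where, then, does the step lead? The step has a -8.4 kcal/mol reaction energy between the minima at the two ends of the path, in electronic energy at B3LYP-D3(BJ)/def2-SVP in the gas phase. The path also has a -6.5 kcal/mol reaction energy between the minima at the two ends of the path, in electronic energy at ωB97M-V/def2-TZVP//B3LYP-D3(BJ)/def2-SVP in the gas phase.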